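Which bonds have to be made and broken in `CC[c:4]1o[cH:9][cH:6][cH:7]1.CC/[CH:5]=[N:2]/C>>CC[C@@:4]12O[C@@H:9]([CH:6]=[CH:7]1)[C@@H:5](CC)[N:2]2C`? Two bonds form, C9-C5 and C4-N2. C5-N2 drops to a single bond, C9-C6 drops to a single bond, C7-C4 drops to a single bond, and C6-C7 rises to a double bond. Does any bond break outright? As drawn, none does. Look at the partners too: in `CC[c:4]1[cH:7][cH:6][cH:9]o1`, C4 carries the ethyl group and C9 a hydrogen, and both stand next to the ring oxygen, while in `CC/[CH:5]=[N:2]/C`, C5 carries an ethyl group and N2 a methyl group. As drawn, from left to right, this step is a hetero-Diels-Alder reaction of a diene with a heterodienophile.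

Where was the saddle point found? It was optimised, with the minima on both sides, at B3LYP-D3(BJ)/def2-SVP in gas phase, and every other level you meet here is a single point on those geometries. At the saddle point the reacting atoms form a ring of six atoms, and the transition state is endo. Two questions are open for you now: how high is the barrier at that level, and what does each of the other levels give for this same saddle point?

The level is B3LYP-D3(BJ)/def2-SVP in the gas phase, the energies are given in electronic energy and a barrier is counted from the separated molecules, unless something else is named. The geometry's own level has a 28.5 kcal/mol barrier above the separated molecules, in electronic energy at B3LYP-D3(BJ)/def2-SVP in the gas phase. Now take the five single points by their names, one functional and then the next. The opening one carries a 38.4 kcal/mol barrier above the separated molecules, in electronic energy at B3LYP/def2-SVP//B3LYP-D3(BJ)/def2-SVP in the gas phase. With the other basis set you read a 37.2 kcal/mol barrier above the separated molecules, in electronic energy at B3LYP/6-31G(d)//B3LYP-D3(BJ)/def2-SVP in the gas phase. The third single point has a 28.0 kcal/mol barrier above the separated molecules, in electronic energy at PBE0-D3(BJ)/def2-TZVP//B3LYP-D3(BJ)/def2-SVP in the gas phase. The fourth has a 29.9 kcal/mol barrier above the separated molecules, in electronic energy at M06-2X/6-311+G(d,p)//B3LYP-D3(BJ)/def2-SVP in the gas phase. The fifth has a 31.0 kcal/mol barrier above the separated molecules, in electronic energy at ωB97X-D/6-311+G(d,p)//B3LYP-D3(BJ)/def2-SVP in the gas phase.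

What about the two ends of the step? Where does the product stand against the reactants? The geometry's own level has a 2.4 kcal/mol reaction energy between the separate, relaxed molecules of the two sides, in electronic energy at B3LYP-D3(BJ)/def2-SVP in the gas phase. In the same sequence, you then read a 13.0 kcal/mol reaction energy between the separate, relaxed molecules of the two sides, in electronic energy at B3LYP/def2-SVP//B3LYP-D3(BJ)/def2-SVP in the gas phase. Next stands a 12.5 kcal/mol reaction energy between the separate, relaxed molecules of the two sides, in electronic energy at B3LYP/6-31G(d)//B3LYP-D3(BJ)/def2-SVP in the gas phase. The third single point has a -1.6 kcal/mol reaction energy between the separate, relaxed molecules of the two sides, in electronic energy at PBE0-D3(BJ)/def2-TZVP//B3LYP-D3(BJ)/def2-SVP in the gas phase. The fourth has a -1.4 kcal/mol reaction energy between the separate, relaxed molecules of the two sides, in electronic energy at M06-2X/6-311+G(d,p)//B3LYP-D3(BJ)/def2-SVP in the gas phase. The fifth has a -1.6 kcal/mol reaction energy between the separate, relaxed molecules of the two sides, in electronic energy at ωB97X-D/6-311+G(d,p)//B3LYP-D3(BJ)/def2-SVP in the gas phase.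

So how far does each barrier stand from the geometry's own value? Go through the levels once again, in the same sequence. In electronic energy in the gas phase, the change from B3LYP-D3(BJ)/def2-SVP to B3LYP/def2-SVP//B3LYP-D3(BJ)/def2-SVP raises the barrier, counted from the separated molecules, by 9.9 kcal/mol. For the second single point, in electronic energy in the gas phase, the change from B3LYP-D3(BJ)/def2-SVP to B3LYP/6-31G(d)//B3LYP-D3(BJ)/def2-SVP raises the barrier, counted from the separated molecules, by 8.7 kcal/mol. For the third, in electronic energy in the gas phase, the change from B3LYP-D3(BJ)/def2-SVP to PBE0-D3(BJ)/def2-TZVP//B3LYP-D3(BJ)/def2-SVP moves the barrier, counted from the separated molecules, by 0.5 kcal/mol: the two values count as about the same. For the fourth, in electronic energy in the gas phase, the change from B3LYP-D3(BJ)/def2-SVP to M06-2X/6-311+G(d,p)//B3LYP-D3(BJ)/def2-SVP raises the barrier, counted from the separated molecules, by 1.4 kcal/mol. For the fifth, in electronic energy in the gas phase, the change from B3LYP-D3(BJ)/def2-SVP to ωB97X-D/6-311+G(d,p)//B3LYP-D3(BJ)/def2-SVP raises the barrier, counted from the separated molecules, by 2.5 kcal/mol.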